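In the nitrone `CC[N+:6](=[CH2:1])[O-:4]`, N6 carries an ethyl group and the positive formal charge. It is joined to the methylene carbon C1 by a double bond and to O4 by a single bond, and O4 bears the negative formal charge. In the alkene `O=[N+]([O-])/[CH:2]=[CH:9]/C(F)(F)F`, the double bond runs from C2 to C9. C2 carries the nitro group and C9 the trifluoromethyl group, each carbon also keeps one hydrogen, and the two groups are drawn trans across the double bond.

The reaction as drawn is `CC[N+:6](=[CH2:1])[O-:4].O=[N+]([O-])/[CH:2]=[CH:9]/C(F)(F)F>>CC[N:6]1[CH2:1][C@H:2]([N+](=O)[O-])[C@@H:9](C(F)(F)F)[O:4]1`.

As drawn, from left to right, this step is a 1,3-dipolar cycloaddition of a nitrone to an alkene.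

Two bonds form, C1-C2 and O4-C9. The methylene carbon C1 ends up on C2, the carbon with the nitro group, and O4 ends up on C9, the carbon with the trifluoromethyl group. C1-N6 drops to a single bond, and C2-C9 drops to a single bond. The product, `CCN1C[C@H]([N+](=O)[O-])[C@@H](C(F)(F)F)O1`, is a five-membered ring, and the ethyl group stays on its nitrogen. The formal charges of the nitrone are gone from that ring, while the nitro group keeps its own. The path taken here is the endo one, with the nitro group as the reference.

Following the path from the reactant end, unless something else is named, an energy here is an electronic energy at B3LYP-D3(BJ)/def2-SVP in the gas phase and a barrier is counted from the complex of the two partners. For the new bonds, bond orders are Wiberg bond orders in the IAO basis and charges are IAO charges. The atoms to watch are the pairs C1, C2 and O4, C9: 4% into the stretch of the path in which the bonds change, the electronic energy at B3LYP-D3(BJ)/def2-SVP in the gas phase stands at 1.5 kcal/mol above the complex of the two partners; C1-C2 is 2.70 Å long (bond order 0.08), O4-C9 is 2.29 Å long (0.15).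

Where does the transition state lie? The transition state is reached at 49% of the stretch of the path in which the bonds change.

How far have the bond changes come at that point? Judged by how far the bond changes have come at the transition state, 39% on average (under 40% early, over 60% late), the transition state is early; the per cent of the stretch says where it lies on the way, which is another measure.

How high does the transition state stand? The climb comes out as a 7.2 kcal/mol barrier above the complex of the two partners, in electronic energy at B3LYP-D3(BJ)/def2-SVP in the gas phase. Beside it stands an 8.7 kcal/mol barrier above the complex of the two partners, in electronic energy at ωB97M-V/def2-TZVP//B3LYP-D3(BJ)/def2-SVP in the gas phase.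

Do C1-C2 and O4-C9 change one after the other, or side by side? Along the path O4-C9 and C1-C2 change together. In the calculation, along the path the bonds change in one stage.

The bonds to read next are again C1-C2 and O4-C9: 51% into the stretch of the path in which the bonds change, the electronic energy at B3LYP-D3(BJ)/def2-SVP in the gas phase stands at 7.1 kcal/mol above the complex of the two partners; C1-C2 is 2.16 Å long (bond order 0.39), O4-C9 is 1.93 Å long (0.47). The point at 51% of that stretch is not the path's end: its energy stands 30.4 kcal/mol above the minimum at the product end of the path. For the step as a whole, the calculation gives a reaction energy that comes to -23.3 kcal/mol between the minima at the two ends of the path, in electronic energy at B3LYP-D3(BJ)/def2-SVP in the gas phase.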